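`C[N-:8][N+:5]#[C:3]C(F)(F)F.CO[C@H](C)[CH:6]=[O:1]`

Five atoms make up the ring in which the bonds change: C3, N5 and N8 from the one reactant, C6 and O1 from the other. The reaction as drawn is `C[N-:8][N+:5]#[C:3]C(F)(F)F.CO[C@H](C)[CH:6]=[O:1]>>CO[C@H](C)[C@H:6]1[N:8](C)[N:5]=[C:3](C(F)(F)F)[O:1]1`. As drawn, from left to right, this step is a 1,3-dipolar cycloaddition of a nitrile imine to a carbonyl group.

On the left, `C[N-:8][N+:5]#[C:3]C(F)(F)F` holds a chain of three reacting atoms. N8 at one end is drawn anionic and carries a methyl group, N5 in the middle is drawn cationic with a triple bond to C3, and C3 at the other end carries the trifluoromethyl group. The partner `CO[C@H](C)[CH:6]=[O:1]` is an aldehyde: C6 carries one hydrogen and is joined by a double bond to O1, and its third bond leads to a stereocentre that holds a methoxy group and a methyl group.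

Two bonds must form, C3-O1 and N8-C6. The new bond C3-O1 joins the carbon bearing the trifluoromethyl group to the carbonyl oxygen, and the new bond N8-C6 joins the methylated nitrogen to the carbonyl carbon. O1-C6 drops to a single bond, and the drawn product has a double bond at C3-N5. In that product, C6 is a new stereocentre, bonded to both O1 and N8.

In what comes next, unless something else is named, an energy here is an electronic energy at B3LYP-D3(BJ)/def2-SVP in the gas phase, and a barrier is counted from the complex of the two partners. Throughout, by bond order is meant the Wiberg bond order in the IAO basis. The atoms to watch along the path are C3 and O1 on the one side, N8 and C6 on the other. 1% into the stretch of the path in which the bonds change, the electronic energy at B3LYP-D3(BJ)/def2-SVP in the gas phase stands at 3.7 kcal/mol above the complex of the two partners; C3-O1 is 2.61 Å long (bond order 0.04), N8-C6 is 2.45 Å long (0.09).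

Where does the transition state lie? In the calculation, the transition state lies at 43% of the stretch of the path in which the bonds change. How far have the two forming bonds come there? The two forming bonds have made 25% of their change in bond order at the transition state, on average: by that measure (under 40% early, over 60% late) it is early; where it lies on the way, in per cent of the stretch, is another measure. And how high is this saddle point? The calculation gives a barrier in electronic energy above the complex of the two partners at B3LYP-D3(BJ)/def2-SVP in the gas phase that comes to 8.2 kcal/mol. Beside it stands a barrier in electronic energy above the complex of the two partners at ωB97M-V/def2-TZVP//B3LYP-D3(BJ)/def2-SVP in the gas phase that comes to 9.6 kcal/mol.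

Do N8-C6 and C3-O1 change together or one after the other? Along the path N8-C6 and C3-O1 change together. Along the path the bonds change in one stage. At which point of the stretch does each of them reach the midpoint of its change? N8-C6 reaches half of its change at 60% of the stretch of the path in which the bonds change, and C3-O1 reaches half of its change at 63% of that stretch.

The same two bonds, C3-O1 and N8-C6, are the ones to read again near the close of the stretch. 97% into the stretch of the path in which the bonds change, the electronic energy at B3LYP-D3(BJ)/def2-SVP in the gas phase stands at 33.4 kcal/mol below the complex of the two partners; C3-O1 is 1.44 Å long (bond order 0.95), N8-C6 is 1.56 Å long (0.91). In the calculation, at 97% of that stretch the path is not yet at its end: the energy there lies 14.9 kcal/mol above the minimum at the product end of the path. The step carries a -48.3 kcal/mol reaction energy in electronic energy between the minima at the two ends of the path at B3LYP-D3(BJ)/def2-SVP in the gas phase.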